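`[CH2:1]=[CH2:3].[H]/N=[C:2](/N(C)N)[NH2:6]`

C3-C2 has to form, C1-N6 has to form and C2-N6 has to break in the reaction `[CH2:1]=[CH2:3].[H]/N=[C:2](/N(C)N)[NH2:6]>>[H]/N=[C:2](/N(C)N)[CH2:3][CH2:1][NH2:6]`. In this step a carbon-carbon bond forms, a carbon-nitrogen bond forms, a carbon-nitrogen bond breaks and a carbon-carbon double bond becomes a single bond; the steps of its class, steps that start from two molecules, taken from a public data set and computed anew, all share this pattern of bonds between the same elements. Of a structure only the changing bonds, and which of them have an atom in common, decide on membership; 10 non-hydrogen atoms is the largest member's size.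

What are the two molecules? One is ethene, `[CH2:1]=[CH2:3]`: C1 and C3 are its two methylene ends, joined by the double bond C3-C1. The other is `[H]/N=[C:2](\[NH2:6])N(C)N`, built round the carbon C2. Three nitrogens sit on C2: an imine nitrogen bearing one hydrogen, held by a double bond; the amino nitrogen N6, with two hydrogens; and a third nitrogen bearing a methyl group and an amino group.

Where does each reacting atom go? N6 leaves C2 and passes to C1: C2-N6 breaks and C1-N6 forms. C3 takes the place of N6 on C2 as C3-C2 forms, and C3-C1 drops to a single bond. At the saddle point the reacting atoms C2, C3, C1 and N6 form a ring of four atoms.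

What is new in the product? In `[H]/N=[C:2](\[CH2:3][CH2:1][NH2:6])N(C)N` an open chain runs from C2 through C3 and C1 to N6: C2 bears C3, C3 and C1 are methylene groups joined by a single bond, and C1 bears the amino group N6.

Electronic energies in the gas phase, barriers from the separated molecules; both levels on geometries from B3LYP-D3(BJ)/def2-SVP.

Between B3LYP-D3(BJ)/def2-SVP and ωB97M-V/def2-TZVP this step's barrier moves by +3.1 kcal/mol: from 66.5 kcal/mol to 69.6 kcal/mol. The 217 steps of its class computed alike show +3.7 kcal/mol in the median for that change, eight of ten between +2.1 kcal/mol and +5.5 kcal/mol: this step lies inside that span. To estimate the barrier at ωB97M-V/def2-TZVP of a next step computed alike, take its barrier at B3LYP-D3(BJ)/def2-SVP, add the median of the class and keep 1.8 kcal/mol as allowance; eight of ten or more of the counted steps lay inside. Taken as it is, this step's barrier at B3LYP-D3(BJ)/def2-SVP misses the one at ωB97M-V/def2-TZVP by 3.1 kcal/mol; with the median added it reads 70.2 kcal/mol and misses by 0.6 kcal/mol: within the allowance. The 217 steps counted include this step.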